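A: Read the drawing first. `CC(C)C/[C:7](=[CH:5]/[O:2][C:3](C)=O)[C:1](C)=[O:8]>>CC(C)C/[C:7]([CH:5]=[O:2])=[C:1](\C)[O:8][C:3](C)=O` is the isobutyl member, and `C[C:3](=O)[O:2]/[CH:5]=[C:7](/C1OCCO1)[C:1](C)=[O:8]>>C[C:3](=O)[O:8]/[C:1](C)=[C:7](/C1OCCO1)[CH:5]=[O:2]` is the 1,3-dioxolan-2-yl member. In both, C5 carries O2 with the acetyl group on it, C1 carries a methyl group and O8, and C7 joins C5 to C1.

B: Which bonds change as drawn?

A: O8-C3 forms and O2-C3 breaks, with the acetyl carbon C3 passing from one oxygen to the other. In the drawing, C5-O2 rises to a double bond and O8-C1 drops to a single bond. C1-C7 rises to a double bond and C7-C5 drops to a single bond.

B: And the group that varies?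

A: It stands on C7, an atom in neither the forming nor the breaking bond, but in the middle of the chain between the two carbons that hold the oxygens. The isobutyl group is attached through a methylene, the other group through a carbon bearing two ring oxygens.

B: What would one expect from the structures alone?

A: The forecaster pictured C3 bridged by both oxygens at the transition state. It reasoned that the acetyl fragment would carry partial positive character and that the C5, C7, C1 fragment would carry the negative counterpart. It reasoned that this negative character would concentrate at C7. The isobutyl group was thought to push density into C7 and mildly destabilize that charge. The forecaster argued that the 1,3-dioxolan-2-yl group would stabilize it by inductive withdrawal, and that a ring oxygen could offer a lone pair to the passing acetyl carbon. The forecaster concluded that the 1,3-dioxolan-2-yl member would have the lower barrier, and it guessed a size for the gap. What follows is electronic energy at ωB97M-V/def2-TZVP on geometries from B3LYP-D3(BJ)/def2-SVP in the gas phase wherever nothing else is named, with each barrier counted from the reactant at its lowest located minimum. The blind forecast that the 1,3-dioxolan-2-yl member would have the lower barrier holds: the barrier in electronic energy above the reactant at its lowest located minimum at ωB97M-V/def2-TZVP//B3LYP-D3(BJ)/def2-SVP in the gas phase for the isobutyl member, 18.6 kcal/mol, is higher than that for the 1,3-dioxolan-2-yl member, 15.3 kcal/mol. On the size of the gap, the blind forecast of 2.0 kcal/mol for the gap by which the 1,3-dioxolan-2-yl member would lie below the other, both barriers taken in electronic energy above the reactant at its lowest located minimum at ωB97M-V/def2-TZVP//B3LYP-D3(BJ)/def2-SVP in the gas phase, came out 1.3 kcal/mol too small, which counts as a hit.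

B: State the effect of the change from one member to the other.

A: The barrier in electronic energy above the reactant at its lowest located minimum at ωB97M-V/def2-TZVP//B3LYP-D3(BJ)/def2-SVP in the gas phase of the 1,3-dioxolan-2-yl member lies 3.3 kcal/mol below that of the isobutyl member.

B: Now the transition states. What of O8-C3 and O2-C3?

A: By bond order is meant the Wiberg bond order in the IAO basis, by charge the IAO charge, at B3LYP-D3(BJ)/def2-SVP. Setting O8-C3 and O2-C3 of one member beside those of the other, the two members are about the same in the mean share of their change in bond order that the two forming and breaking bonds have made, the charge on O8, the charge on O2, the charge on C3 and the synchronicity, all at the transition state.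

B: Where on the path does the saddle point sit?

A: The transition state is central in both members.

B: And where does the step end?

A: The reaction energy in electronic energy between the separate, relaxed molecules of the two sides at ωB97M-V/def2-TZVP//B3LYP-D3(BJ)/def2-SVP in the gas phase for the isobutyl member, 3.5 kcal/mol, and that for the 1,3-dioxolan-2-yl member, 2.8 kcal/mol, are about the same.

B: What do the barriers look like at the level used for the geometries?

A: The barrier in electronic energy above the reactant at its lowest located minimum at B3LYP-D3(BJ)/def2-SVP in the gas phase for the 1,3-dioxolan-2-yl member, 13.0 kcal/mol, is lower than that for the isobutyl member, 16.6 kcal/mol.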